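`CC(C)(C)[C:4](/[CH:9]=[CH:5]\[CH:3]=[CH:6]\C)=[C:7]=O`

C7-C6 is the bond to be made in `CC(C)(C)[C:4](/[CH:9]=[CH:5]\[CH:3]=[CH:6]\C)=[C:7]=O>>CC(C)(C)[C:4]1=[CH:9][CH:5]=[CH:3][C@H:6](C)[C:7]1=O`. The step drawn here, read from left to right, is a six-electron ring closure of a dienylketene to a cyclohexa-2,4-dienone. The reactant is a ketene: C7 carries the oxygen by a double bond and is doubly bonded to C4 as well. C4, the other ketene carbon, bears a tert-butyl group and the dienyl chain, which runs from C9 through C5 and C3 to C6. In that chain C9 and C5 share a double bond, C5 and C3 are joined by a single bond, and C3 and C6 share a second double bond. The double bond between C9 and C5 is drawn cis, with C4 and C3 on the same side; the double bond between C3 and C6 is drawn trans, with C5 and the methyl group on opposite sides. C6 carries that methyl group and one hydrogen. In the drawn step, C7-C4, C9-C5 and C3-C6 each drop to a single bond, and C4-C9 and C5-C3 each rise to a double bond. The new ring in the product has six members, with C7 as its ketone carbon and C6 as a saturated carbon bearing the methyl group and one hydrogen, drawn with a defined configuration. In this class one molecule passes through the saddle point; its barriers here are measured from the reactant at its lowest located minimum, at B3LYP-D3(BJ)/def2-SVP, on that level's own geometries and harmonic frequencies, the gas ideal at 1 atm, 298.15 K. A free energy of activation holds more than the electronic barrier: the changes in zero-point energy and thermal enthalpy, and the entropy change times minus the temperature. A correction of +1.9 kcal/mol leads from this step's barrier of 10.2 kcal/mol in electronic energy to 12.1 kcal/mol in free energy. Counted over 122 of the class's steps, the correction has a median of +1.3 kcal/mol; the middle four fifths reach from +0.5 kcal/mol to +2.1 kcal/mol; the step told here lies inside that range. With only the electronic barrier of a further step in hand: add 1.3 kcal/mol, keep 0.8 kcal/mol as margin; at least four of five counted steps lay inside. This step's own sum, 11.5 kcal/mol, misses the computed 12.1 kcal/mol by 0.6 kcal/mol: inside the margin.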